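`O=C[C:4](/[CH:2]=[CH:3]\[CH:5]=[CH2:10])=[C:1]=[O:9]`

What stays the same in both reactions: a chain with a ketene unit at one end and a methylene end at the other closes onto itself. The labels are shared. C1 is the ketene carbon, bonded to O9 and C4, and the chain runs on through C2, C3 and C5 to the terminal carbon C10. One new bond forms, C1-C10. C1-C4 drops to a single bond, C4-C2 rises to a double bond, C2-C3 drops to a single bond, C3-C5 rises to a double bond, and C5-C10 drops to a single bond. Both products are ketones with a six-membered ring.

One thing differs: the group on C4. The formyl member goes from `[CH2:10]=[CH:5]/[CH:3]=[CH:2]\[C:4](=[C:1]=[O:9])C=O` to `O=C[C:4]1=[CH:2][CH:3]=[CH:5][CH2:10][C:1]1=[O:9]`. The hydrogen member goes from `[CH2:10]=[CH:5]/[CH:3]=[CH:2]\[CH:4]=[C:1]=O` to `O=[C:1]1[CH:4]=[CH:2][CH:3]=[CH:5][CH2:10]1`. C4 forms no new bond, but it is directly bonded to C1, which does. C4 also stands in two bonds whose order changes, C1-C4 and C4-C2.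

Open questions for later me: does a formyl group on that carbon move the barrier, and in which direction? What does it do to C1 and C10 at the transition state? Where does the step end in each member?

Start with the barrier. Unless something else is named, an energy here is an electronic energy at ωB97M-V/def2-TZVP on geometries from B3LYP-D3(BJ)/def2-SVP in the gas phase, and a barrier is counted from the reactant at its lowest located minimum. In the calculation, from the hydrogen member to the formyl member the barrier in electronic energy above the reactant at its lowest located minimum at ωB97M-V/def2-TZVP//B3LYP-D3(BJ)/def2-SVP in the gas phase goes down by 2.4 kcal/mol, from 13.8 kcal/mol to 11.4 kcal/mol.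

Now the two transition states. Bond orders are Wiberg bond orders in the IAO basis and charges are IAO charges, at B3LYP-D3(BJ)/def2-SVP. Where on the path does each one sit? Here, the transition state is early in both members. The new bond joins C1 to C10, and the group sits on the neighbour of C1. What charge do these two reacting atoms carry at that point? The two members are about the same in the charge on C1 and the charge on C10, all at the transition state.

Then the end of the step. Computed for the two ring closures, the reaction energy in electronic energy between the separate, relaxed molecules of the two sides at ωB97M-V/def2-TZVP//B3LYP-D3(BJ)/def2-SVP in the gas phase for the formyl member, -24.8 kcal/mol, is higher than that for the hydrogen member, -26.1 kcal/mol.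

Finally, the two barriers again: the barrier in electronic energy above the reactant at its lowest located minimum at B3LYP-D3(BJ)/def2-SVP in the gas phase for the formyl member, 8.8 kcal/mol, is lower than that for the hydrogen member, 11.3 kcal/mol.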